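Look at what sits around the reacting atoms in `c1ccc([C:9]2=[C:1](C3CCC3)[C:4](=[O:10])[C:7](=[O:2])[O:5]2)cc1>>[O+:2]#[C-:7].c1ccc([C:9](=[O:5])[C:1](C2CCC2)=[C:4]=[O:10])cc1`. The five-membered ring holds O5, C7, C4, C1 and C9. C7 carries the carbonyl oxygen O2 and stands between the ring oxygen O5 and C4. C4 carries its own carbonyl oxygen, O10, which puts two carbonyl groups side by side. C1 bears the cyclobutyl group, C9 bears the phenyl ring, and a ring double bond joins C1 to C9.

As drawn, O5-C7 breaks and C7-C4 breaks, and C7 goes off with O2 as `[C-]#[O+]`. O5-C9 rises to a double bond, C4-C1 rises to a double bond, and C1-C9 drops to a single bond. What remains is `O=C=C(C(=O)c1ccccc1)C1CCC1`.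

As drawn, from left to right, this step is a loss of carbon monoxide from a furan-2,3-dione to an alpha-oxoketene.

The forecaster reasoned that both breaking bonds would already be weakened. It thought C7-C4 would be long and, mistakenly, polar because it joins two carbonyl carbons; a bond between two similarly electron-poor carbons has little polarity. The phenyl ring should help by conjugating with the ketone taking shape at C9. The cyclobutyl group should help the ketene at C1 as an electron donor. The forecaster inferred a figure for the barrier from these points.

The forecaster reasoned that the bonds lost and the strong triple bond and cumulated double bonds gained would roughly balance. It expected the ring opening and the conjugation in the product to help, but it thought the ketene a high-energy group. The forecaster concluded that the step should be uphill in electronic energy.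

How high is the barrier, then? Barriers are counted from the reactant at its lowest located minimum; unless something else is named they are given in electronic energy, in the gas phase, at ωB97M-V/def2-TZVP//B3LYP-D3(BJ)/def2-SVP. The calculation finds a 32.2 kcal/mol barrier in electronic energy above the reactant at its lowest located minimum at ωB97M-V/def2-TZVP//B3LYP-D3(BJ)/def2-SVP in the gas phase.

The blind forecast of 32.0 kcal/mol for the barrier in electronic energy above the reactant at its lowest located minimum at ωB97M-V/def2-TZVP//B3LYP-D3(BJ)/def2-SVP in the gas phase lies 0.2 kcal/mol under the calculated value and counts as a hit.

Changing the method is the next question: with the saddle point and the minima on both sides kept as optimised at B3LYP-D3(BJ)/def2-SVP, the barrier in electronic energy above the reactant at its lowest located minimum in the gas phase comes to 34.2 kcal/mol at B3LYP-D3(BJ)/def2-SVP, 30.1 kcal/mol at B3LYP-D3(BJ)/def2-TZVP, 34.7 kcal/mol at ωB97X-D/def2-TZVP and 32.2 kcal/mol at ωB97M-V/def2-TZVP. Two of these figures can be set against the starting one. Set against B3LYP-D3(BJ)/def2-SVP, B3LYP-D3(BJ)/def2-TZVP//B3LYP-D3(BJ)/def2-SVP lowers the barrier, counted from the reactant at its lowest located minimum, by 4.2 kcal/mol, both in electronic energy in the gas phase. Set against B3LYP-D3(BJ)/def2-SVP, ωB97X-D/def2-TZVP//B3LYP-D3(BJ)/def2-SVP moves the barrier, counted from the reactant at its lowest located minimum, by 0.4 kcal/mol, which counts as about the same, both in electronic energy in the gas phase.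

Solvent comes last, with two continuum models for each of two media. Going from the gas phase to a conductor-like polarizable continuum model of acetonitrile at B3LYP-D3(BJ)/def2-SVP, in electronic energy, raises the barrier, counted from the reactant at its lowest located minimum, by 2.9 kcal/mol, and going from the gas phase to the SMD (solvation model based on density) continuum model of acetonitrile at B3LYP-D3(BJ)/def2-SVP, in electronic energy, raises the barrier, counted from the reactant at its lowest located minimum, by 4.1 kcal/mol. The second medium comes next: going from the gas phase to a conductor-like polarizable continuum model of toluene at B3LYP-D3(BJ)/def2-SVP, in electronic energy, raises the barrier, counted from the reactant at its lowest located minimum, by 1.5 kcal/mol, and going from the gas phase to the SMD (solvation model based on density) continuum model of toluene at B3LYP-D3(BJ)/def2-SVP, in electronic energy, raises the barrier, counted from the reactant at its lowest located minimum, by 2.6 kcal/mol.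

Where does the step lead? The path ends on a reaction energy in electronic energy between the minima at the two ends of the path at ωB97M-V/def2-TZVP//B3LYP-D3(BJ)/def2-SVP in the gas phase that comes to 16.0 kcal/mol. The same path carries a reaction energy in electronic energy between the minima at the two ends of the path at B3LYP-D3(BJ)/def2-SVP in the gas phase that comes to 24.1 kcal/mol. The two sides also show a reaction energy in electronic energy between the separate, relaxed molecules of the two sides at ωB97M-V/def2-TZVP//B3LYP-D3(BJ)/def2-SVP in the gas phase that comes to 15.9 kcal/mol.

The blind forecast of 6.0 kcal/mol for the reaction energy in electronic energy between the separate, relaxed molecules of the two sides at ωB97M-V/def2-TZVP//B3LYP-D3(BJ)/def2-SVP in the gas phase lies 9.9 kcal/mol under the calculated value.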